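A: Start at the ethyl group of `[c:7]1([c:4](-[c:1]2[c:2](C(O)=O)c(C)c[o:5]2)[cH:3]cc2c1cccc2CC)O[CH3:6]`, case A. It sits on the outer ring of a naphthalene. Walk across the ring fusion into the inner ring, through C3 to C4, and the C4-C1 bond leads out to a furan carrying a carboxylic acid and a methyl group.

B: Now `c1c[c:13]([c:11](-[c:8]2[c:10]3c([nH][c:15]2C(=[O:12])OC)cc(cc3)OC)[cH:14]c1)OC`, case B, walked from its methyl ester. The carbonyl oxygen O12 belongs to a carbon on C15 of an indole, whose benzene ring holds a methoxy group. From C15 the path steps to C8, and the C8-C11 bond runs out to a benzene ring with a second methoxy group.

A: The neural network potential OrbMol v2 gave both geometries and energies.

B: Both drawings share a pattern at the axis: a carbonyl group on the ring at one end, a methoxy group on the ring at the other. They part in the rings themselves. In case A the carbonyl group hangs on a furan and the methoxy group on the naphthalene; in case B the carbonyl group hangs on the pyrrole ring of the indole and the methoxy group on a lone benzene ring.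

A: Each shows a rotation around the bond that joins two aromatic rings, by way of the flat form.

B: What flanks the axis in case A? Of the four atoms beside the axis of case A, C3 bears a hydrogen, C7 bears a methoxy group, O5 is bare and C2 bears an acyl carbon. At the top of the barrier C7 of case A faces O5 and C3 faces C2.

A: How far does it turn? In the starting form the twist of one ring against the other of case A is about 60°, at the top of the barrier 4°, in the final form about 55°. On the edge where C7 of case A faces O5, the closest contact at the top of the barrier is H6···O5 at 2.53 Å.

B: Gas-phase electronic energy is meant, counted from the first minimum.

A: The computation gives a 5.2 kcal/mol barrier for case A.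

B: A single starting conformer stands behind each barrier.

A: And the two ends? The end minus the start of case A comes to 0.2 kcal/mol, and the two count as level.

B: The potential approximates ωB97M-V with def2-TZVPD.

A: What flanks the axis in case B? Next to the axis of case B, C13 bears a methoxy group, C14 bears a hydrogen, C15 bears an acyl carbon and C10 belongs to a fused ring. Going through the plane brings C15 of case B past C14 and C10 past C13.

B: How far does this one turn? The twist about C8-C11 of case B reads 4° at the top of the barrier, against about 55° in the starting form and about 60° in the final form. At the top of the barrier, where C15 of case B meets C14, O12···H14 is down to 2.01 Å.

A: The calculation then gives a climb of 17.0 kcal/mol to the saddle point for case B. The end minus the start of case B comes to 0.0 kcal/mol, and the two count as level.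

B: One transition state was found per molecule, and others may exist.

A: Which one costs the extra energy? Put the ester beside the acid and read on.

B: Case B has the higher barrier, 11.8 kcal/mol above that of case A.

A: Look past the axis as well: an ethyl group and a methyl group in case A, an indole nitrogen and a further methoxy group in case B.

B: The molecules differ in more than the groups beside the axis.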